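On seeing the two structures, the forecaster thought of an alkyl group shifting from nitrogen to the neighbouring oxygen. The drawn reaction is `C=C(N)[N+:6](N)([O-:2])[CH2:9]C>>C=C(N)[N:6](N)[O:2][CH2:9]C`. In the reactant `C=C(N)[N+:6](N)([O-:2])[CH2:9]C`, N6 carries a formal positive charge and O2 a formal negative one, and the methylene carbon C9 of the ethyl group is bonded to N6. In the product `C=C(N)[N:6](N)[O:2][CH2:9]C` no formal charges remain. C9-N6 breaks and C9-O2 forms. N6 and O2 are bonded to each other on both sides, so the three reacting atoms make up a ring of three at the saddle point.

The forecaster pictured C9 as a bridge between the two heteroatoms with a partial bond to each. The forecaster reasoned that a three-centre shift of a saturated carbon should be costly in itself. It reasoned that C9 is a primary carbon with no adjacent pi system that could spread out the partial bonds. The forecaster argued that the oxygen would have to reach C9 from a short tether at a poor angle. In the forecaster's view the amino and aminovinyl groups on N6 would do little to weaken the bond to C9. On the other side, the forecaster held that the loss of the formal charges should make the product the more stable species. For the geometry, the forecaster expected both partial bonds to be stretched to similar lengths, with the breaking bond expected to be the longer of the two. The forecaster thought the energy released would pull the transition state toward the reactant, but it thought the small ring would hold the two distances close to each other. Its guess for the position of the transition state was therefore expected to be central.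

The geometry comes before the energies. The calculation gives lengths of 2.01 Å for C9-O2 and 1.96 Å for C9-N6 at the transition state. A word on definitions belongs here: the charges are IAO charges and the bond orders are of Wiberg's kind, in the IAO basis, at B3LYP-D3(BJ)/def2-SVP on the data set's geometries. By that scheme the calculation gives a bond order of 0.37 for C9-O2 at the transition state and a bond order of 0.37 for C9-N6. On how far each bond has come: C9-O2 stands at 35% of its change in bond order, and C9-N6 stands at 60% of its change in bond order. Over both bonds, on average the two forming and breaking bonds stand at 48% of their change in bond order. The calculated charges at the three ring atoms are a charge of 0.11 e on N6, a charge of 0.01 e on C9 and a charge of -0.61 e on O2.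

For the energies a convention is needed: unless something else is named, an energy here is an electronic energy at B3LYP-D3/TZVP in the gas phase, and a barrier is counted from the reactant as the data set optimised it on its own. The energies are the RGD1 data set's own, at B3LYP-D3/TZVP; the set assigned the saddle point to this reaction with a trained classifier and reports no path followed from it at a DFT level; bond orders and charges are ours, at B3LYP-D3(BJ)/def2-SVP on the data set's geometries. For the shift of C9 the calculation gives a 55.9 kcal/mol barrier in electronic energy at B3LYP-D3/TZVP in the gas phase (above the reactant as the data set optimised it on its own). Between the two sides the calculation gives a reaction energy of -12.0 kcal/mol in electronic energy at B3LYP-D3/TZVP in the gas phase (between the molecules of the two sides, each as the data set optimised it on its own). For the back reaction the calculation gives a reverse barrier of 67.9 kcal/mol in electronic energy at B3LYP-D3/TZVP in the gas phase (above the product as the data set optimised it on its own).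

The verdicts can now be taken item by item. On the forming bond, the blind forecast of 2.00 Å for C9-O2 at the transition state came out 0.01 Å too short, which counts as a hit. On the breaking bond, the forecast of 2.05 Å for C9-N6 came out 0.09 Å too long, which counts as a hit. On the position of the saddle point, the blind forecast that the transition state would be central holds: the saddle point is central. On the height, the blind forecast of 36.0 kcal/mol for the barrier in electronic energy at B3LYP-D3/TZVP in the gas phase (above the reactant as the data set optimised it on its own) came out 19.9 kcal/mol too low.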